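The forecaster could see the structures, the bonds that change, the level of theory and the medium, and it could see no number from the calculation. The reaction as drawn is `FC(F)(F)[CH:9]=[CH2:8].Fc1cc(F)cc([C:2](=[O:1])[O:6][OH:3])c1>>FC(F)(F)[C@H:9]1[CH2:8][O:3]1.Fc1cc(F)cc([C:2]([OH:1])=[O:6])c1`. The step drawn here, read from left to right, is an epoxidation of an alkene by a peracid (the Prilezhaev reaction). Partner A is `[CH2:8]=[CH:9]C(F)(F)F`, which bears C8 and C9, and partner B is `[O:1]=[C:2]([O:6][OH:3])c1cc(F)cc(F)c1`, which bears O1, C2, O3, O6 and H3. In partner A, C8 is the methylene end of the double bond and C9 carries the trifluoromethyl group. In partner B, C2 is doubly bonded to O1 and also bonded to O6 and to a benzene ring with two fluorines. O6 is bonded to O3, and O3 carries H3. Across the arrow, C8-O3 and C9-O3 form, so that O3 ends up bonded to both alkene carbons. O3-O6 and O3-H3 break, and H3-O1 forms. The drawing also has C8-C9 drop to a single bond, C2-O1 drop to a single bond and O6-C2 rise to a double bond.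

The forecaster reasoned that the trifluoromethyl group would make the alkene a poor donor. It reasoned that the two ring fluorines would make the peracid a better electrophile and a better leaving acid. The forecaster concluded that the alkene effect should outweigh this help and that the barrier should lie in the upper range for the step. The forecaster expected the strongly withdrawing group to hold back the bond to C9, which should stay rather long. The forecaster pictured O3-O6 as substantially stretched but still unbroken at the saddle point. It concluded that long forming bonds and a moderately stretched breaking bond should make the transition state central.

The optimised transition state has a single imaginary frequency of 487i cm-1, and the path runs in one stage. Its bond to C9 comes out with C9-O3 at 1.94 Å at the transition state, on the way to C9-O3 at 1.42 Å at the product end of the path. The blind forecast of 2.30 Å for C9-O3 at the transition state was 0.36 Å too long. On the methylene side, C8-O3 at the transition state, 2.09 Å, is longer than C9-O3, 1.94 Å. The breaking oxygen-oxygen bond starts from O3-O6 at 1.42 Å at the reactant end of the path and stands with O3-O6 at 1.85 Å at the transition state at the saddle point. The forecast of 1.86 Å for O3-O6 was 0.01 Å too long, which counts as a hit. For the hydrogen in transit, the start is O3-H3 at 0.99 Å at the reactant end of the path, and O3-H3 at the transition state, 1.04 Å, is shorter than H3-O1, 1.52 Å.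

How far has each bond come at the saddle point? Bond orders are Wiberg bond orders in the IAO basis and charges are IAO charges, at B3LYP-D3(BJ)/def2-SVP. For the two contacts to the alkene carbons, the bond order of C8-O3 at the transition state, 0.34, and that of C9-O3, 0.38, are about the same. On the peracid side, the bond order of O3-H3 at the transition state, 0.66, is larger than that of O3-O6, 0.50. The alkene link shows a bond order of 1.49 for C8-C9 at the transition state. In terms of progress, C9-O3 stands at 41% of its change in bond order, and O3-O6 stands at 49% of its change in bond order. Over the whole set, the several forming and breaking bonds have made 32% of their change in bond order on average, with a synchronicity of 0.78 at the transition state. The blind forecast that the transition state would be central does not hold: this is an early transition state. As for the hydrogen, along the path H3-O1 and O3-H3 change together, and along the path O3-O6 changes before O3-H3. The atom that O3 leaves carries -0.15 e on O6 at the reactant end of the path, and at the saddle point it carries -0.34 e on O6 at the transition state.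

Which pairing of frontier orbitals lies closer? The gap from the HOMO of partner B to the LUMO of partner A at B3LYP-D3(BJ)/def2-SVP, 6.7 eV, is larger than the gap from the HOMO of partner A to the LUMO of partner B at B3LYP-D3(BJ)/def2-SVP, 6.1 eV.

The energies come next. Unless something else is named, an energy here is an enthalpy at B3LYP-D3(BJ)/def2-TZVP on geometries from B3LYP-D3(BJ)/def2-SVP in the gas phase and a barrier is counted from the separated molecules. Bringing the two partners into their saddle-point shapes has a price, and the electronic distortion energy of partner A at B3LYP-D3(BJ)/def2-SVP in the gas phase, 2.1 kcal/mol, is smaller than that of partner B, 29.8 kcal/mol. Set against that price is an electronic interaction energy of -14.8 kcal/mol between the two distorted partners at the transition state at B3LYP-D3(BJ)/def2-SVP in the gas phase. The overall step comes with a reaction energy of -43.8 kcal/mol between the separate, relaxed molecules of the two sides, in enthalpy at B3LYP-D3(BJ)/def2-TZVP//B3LYP-D3(BJ)/def2-SVP in the gas phase. For the height of the saddle point, the calculation has a barrier that comes to 17.0 kcal/mol above the separated molecules, in electronic energy at B3LYP-D3(BJ)/def2-SVP in the gas phase. The figure under the convention of this text is a barrier that comes to 18.8 kcal/mol above the separated molecules, in enthalpy at B3LYP-D3(BJ)/def2-TZVP//B3LYP-D3(BJ)/def2-SVP in the gas phase. The blind forecast of 18.0 kcal/mol for the barrier in enthalpy above the separated molecules at B3LYP-D3(BJ)/def2-TZVP//B3LYP-D3(BJ)/def2-SVP in the gas phase was 0.8 kcal/mol too low, which counts as a hit.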